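`Fc1ccccc1[C:4]#[N+:6][S-:5].C[C:9]#[C:3]Br>>C[c:9]1[c:4](-c2ccccc2F)[n:6][s:5][c:3]1Br`

`Fc1ccccc1[C:4]#[N+:6][S-:5].C[C:9]#[C:3]C(F)(F)F>>C[c:9]1[c:4](-c2ccccc2F)[n:6][s:5][c:3]1C(F)(F)F`

The two reactions drawn here belong to one class: read from left to right, each is a 1,3-dipolar cycloaddition of a nitrile sulfide to an alkyne.

One swap separates the two drawings: C3 of the alkyne carries a bromine atom in the bromo member and a trifluoromethyl group in the trifluoromethyl member. Nothing else differs. The nitrile sulfide is the same molecule in both reactions. It has a benzene ring with fluorine on the ring carbon next to the point of attachment. The attached atom is C4, triple-bonded to N6, and S5 sits on N6 at the end of the chain. As drawn, N6 has a formal plus charge and S5 a formal minus charge. The alkyne has a triple bond between C9 and C3, with a methyl group on C9.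

Two bonds form in both members: C4-C9 and S5-C3. Each end of the nitrile sulfide chain meets one alkyne carbon. No bond breaks as drawn: C4-N6 and C9-C3 are triple bonds on the left and ring bonds on the right. The varied group sits directly on C3, an atom at the end of the new S5-C3 bond. Each product has a five-membered ring made of C3, C9, C4, N6 and S5, with S5 bonded to both N6 and C3. On that ring, C4 carries the fluorinated benzene ring, C9 the methyl group and C3 the varied group.

Two barriers that lie 1.0 kcal/mol or less apart count as too close to call; both kinds of energy are asked on one set of geometries, optimised at B3LYP-D3(BJ)/def2-SVP, with the harmonic frequencies from there; the zero of both barriers is the separated molecules; every barrier below is computed at B3LYP-D3(BJ)/def2-SVP in the gas phase; a free energy here means 298.15 K and an ideal gas at 1 atm for every molecule; the free energy, unlike the electronic energy, counts that two separate molecules give up free motion to reach one saddle point.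

The barriers in electronic energy are 10.5 kcal/mol for the bromo member and 7.2 kcal/mol for the trifluoromethyl member: the trifluoromethyl member has the lower one, by 3.3 kcal/mol.

In free energy the barrier is 22.7 kcal/mol for the bromo member and 20.0 kcal/mol for the trifluoromethyl member, a gap of 2.7 kcal/mol with the trifluoromethyl member as the lower.

Going from electronic energy to free energy, the barrier of the bromo member moves by +12.2 kcal/mol, that of the trifluoromethyl member by +12.8 kcal/mol; with its sign, as the trifluoromethyl member's barrier less the bromo member's, the gap reads -3.3 kcal/mol and then -2.7 kcal/mol: a move of 0.6 kcal/mol.

Among 312 counted pairs that 247 reactions of the class form, the sizes of the moves have these medians: 11.5 kcal/mol for a barrier, 0.4 kcal/mol for a gap; for eight of ten gaps the move is 1.0 kcal/mol or less; of the 99 pairs whose gap is called in electronic energy, the order is kept in free energy by 73, turned round by none and too close to call for 26; the count holds this pair too.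

Where a further pair of the class comes in, take the gap in electronic energy as the estimate of the gap in free energy, usually to within 1.0 kcal/mol; a barrier by itself moves by 11.5 kcal/mol in the median, at least twice as far as a gap (0.4 kcal/mol); how true the harmonic treatment is lies outside these numbers.

Worked on this pair: a move of 0.6 kcal/mol, within the 1.0 kcal/mol that eight of ten keep; and the order stands: the lower barrier is the trifluoromethyl member's in electronic energy and in free energy.

How often such an estimate holds was counted on some computed cases of the class; for further cases it may hold less often.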